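Look at the two reactants as they are drawn. The methyl member is `[H]/[N:5]=[C:6](\C)[O:8][CH2:4][CH:7]=[O:3]` and the hydrogen member is `[H]/[N:5]=[CH:6]/[O:8][CH2:4][CH:7]=[O:3]`. In each, N5 is doubly bonded to C6, C6 carries O8, O8 is tied to the methylene C4, and C4 sits next to the aldehyde carbon C7 with its oxygen O3. What has to happen? N5-C7 forms, C4-O3 forms and closes a three-membered ring, and O8-C4 breaks. The reacting atoms make a ring of six at the transition state. For the methyl member the whole change is `[H]/[N:5]=[C:6](\C)[O:8][CH2:4][CH:7]=[O:3]>>C[C:6]([NH:5][C@H:7]1[O:3][CH2:4]1)=[O:8]`.

Where does the varied group sit? On C6. That atom gets no new partner and gives none up, but it is bonded both to N5 and to O8, two atoms that do.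

What would you expect from the structures alone? The forecaster reasoned that a methyl group on C6 would push electron density toward N5 and should make the nitrogen a better nucleophile toward C7. It also expected the methyl group to stabilise the positive character growing at C6 as O8 leaves C4. The forecaster thought that the methyl group would stabilise the reactant too, so that part of the effect should cancel. The methyl member was therefore expected to have the lower barrier, by a small gap.

Now to the energies, with one convention: unless something else is named, an energy here is an electronic energy at ωB97M-V/def2-TZVP on geometries from B3LYP-D3(BJ)/def2-SVP in the gas phase, and a barrier is counted from the minimum at the reactant end of the path. For the pair the calculation gives this result: the barrier in electronic energy above the minimum at the reactant end of the path at ωB97M-V/def2-TZVP//B3LYP-D3(BJ)/def2-SVP in the gas phase of the methyl member lies 1.7 kcal/mol below that of the hydrogen member. On the direction, the blind forecast that the methyl member would have the lower barrier holds: the barrier in electronic energy above the minimum at the reactant end of the path at ωB97M-V/def2-TZVP//B3LYP-D3(BJ)/def2-SVP in the gas phase for the hydrogen member, 45.4 kcal/mol, is higher than that for the methyl member, 43.7 kcal/mol. On the size, the blind forecast of 1.3 kcal/mol for the gap by which the methyl member would lie below the other, both barriers taken in electronic energy above the minimum at the reactant end of the path at ωB97M-V/def2-TZVP//B3LYP-D3(BJ)/def2-SVP in the gas phase, came out 0.4 kcal/mol too small, which counts as a hit.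

Where does each step end? The calculation finds that the reaction energy in electronic energy between the minima at the two ends of the path at ωB97M-V/def2-TZVP//B3LYP-D3(BJ)/def2-SVP in the gas phase for the hydrogen member, 4.4 kcal/mol, and that for the methyl member, 4.1 kcal/mol, are about the same.

Next you look into the two transition states, and here by bond order is meant the Wiberg bond order in the IAO basis, by charge the IAO charge, at B3LYP-D3(BJ)/def2-SVP. Take the methyl member: at the transition state of the methyl member, N5-C7 is further along than C4-O3, and at the transition state of the methyl member, C4-O3 is less advanced than O8-C4. Turn to the hydrogen member: at the transition state of the hydrogen member, N5-C7 is further along than C4-O3, and O8-C4 is further along than C4-O3 at the transition state of the hydrogen member. As for the place along the path, the transition state is central in both members. O8 is bonded to C6, and the calculation puts a charge of -0.43 e on O8 at the transition state of the methyl member and a charge of -0.41 e on O8 at the transition state of the hydrogen member. What of the other reacting atoms and the three bonds set side by side? The calculation finds that the two members are about the same in the share of its change in bond order that N5-C7 has made, the share of its change in bond order that C4-O3 has made, the share of its change in bond order that O8-C4 has made, the charge on C7, the charge on O3, the charge on C4 and the charge on N5, all at the transition state.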